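Here is today's case on the board: `c1c(ccc(c1)-c1ccc(o1)-c1ccc([C@H](N)[N:7](CCC[CH2:8][Br:2])C2CC2)cc1)[C@@H](NC1CC1)N>>c1c([C@@H]([N+:7]2([CH2:8]CCC2)C2CC2)N)ccc(c1)-c1ccc(o1)-c1ccc(cc1)[C@@H](NC1CC1)N.[Br-:2]`.

The forecaster thought that N7 would attack C8 from behind the carbon-bromine bond and that a five-membered ring would close. What happens here is a displacement of bromide by an amine of the same chain, which closes a ring. Now read the drawing yourself. In the reactant, N7 carries a cyclopropyl group, a benzylic carbon bearing an amino group, and a four-carbon chain whose terminal carbon C8 bears Br2. On the right you have a cation whose five-membered ring holds N7 and C8, plus a bromide anion. So N7-C8 forms and C8-Br2 breaks.

How hard should that be? The forecaster reasoned that a neutral molecule splitting into a cation and an anion in the gas phase would find only weak stabilisation for the charge, and it concluded that the step should be hard. Several things should help: the tether should keep N7 near C8, bromide should leave readily, the polarisable aromatic system should absorb positive charge, and the neighbouring free amino group should assist the departing bromide. Other things should hinder: the cyclopropyl group and the branched benzylic carbon on N7 should obstruct attack, its lone pair should be less available, and the short tether should force a bent approach at C8. From that balance the forecaster inferred a single value for the barrier.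

And the geometry? The forecaster expected a late transition state since charge separation should make the step uphill. The carbon-bromine bond should be stretched from its usual value. The forming N7-C8 bond should be advanced but clearly longer than a finished bond.

Now turn to the calculation. Both energies and geometries are those of OrbMol v2 (a neural network potential). The measure is gas-phase electronic energy, from the reactant-side minimum.

How high is the barrier, then? The calculation gives a barrier of 30.4 kcal/mol. The blind forecast of 25.0 kcal/mol for the barrier lies 5.4 kcal/mol under the calculated value. Next comes a reaction energy that comes to 2.1 kcal/mol between the two end minima, where the products stay together as an ion pair. A single starting conformer stands behind the barrier.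

What does the saddle point look like? The bond orders are Wiberg values, computed with GFN2-xTB. The optimised structure has an N7-C8 bond order of 0.34 in the transition structure, beside a C8-Br2 bond order of 0.54. By these bond orders, the saddle point lies earlier than the late one the forecaster expected.

Take the bond to bromine. In the reactant you find C8-Br2 of length 1.95 Å at the start of the path, and the computed saddle point has C8-Br2 of length 2.50 Å in the transition structure. The guess of 2.60 Å for C8-Br2 is 0.10 Å longer than the calculated value.

What about the new bond? The product has N7-C8 at 1.51 Å at the product end of the path, and the saddle point shows N7-C8 at 2.01 Å at the saddle. The guess of 2.05 Å for N7-C8 is 0.04 Å longer than the calculated value. The potential approximates ωB97M-V with def2-TZVPD. The reaction energy is uphill only because nothing solvates the ions in the gas phase: in a polar solvent such a ring closure runs downhill, to the ammonium salt.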